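`C[Si](C)(C)[C:4]1=[C:3](Cl)[CH2:1][S:2](=O)(=O)[CH2:9]1>>C[Si](C)(C)[C:4]([C:3](Cl)=[CH2:1])=[CH2:9].O=[S:2]=O`

`O=C[C:4]1=[C:3](Cl)[CH2:1][S:2](=O)(=O)[CH2:9]1>>O=C[C:4]([C:3](Cl)=[CH2:1])=[CH2:9].O=[S:2]=O`

Read from left to right, both reactions drawn here are of one class: each is a cheletropic loss of sulfur dioxide from a 3-sulfolene to a diene.

A single group tells the two starting rings apart: the trimethylsilyl member has a trimethylsilyl group on C4, and the formyl member has a formyl group on that same carbon. Everything else in the drawing is shared. Each starting molecule is a five-membered ring made of one sulfur and four carbons. The sulfur carries two oxygens, each doubly bonded. Going round the ring from sulfur, S2 is bonded to the methylene carbon C1, C1 to C3, C3 by a double bond to C4, C4 to the methylene carbon C9, and C9 back to S2. C3 carries a chlorine. In both reactions, C1-S2 breaks and C9-S2 breaks, and sulfur leaves the ring. C1-C3 rises to a double bond, C4-C9 rises to a double bond, and C3-C4 drops to a single bond. The changed group stays on C4 throughout, on an atom whose bonds to carbon change order, and C4 is directly bonded to C9, one of the two carbons that lose their bond to sulfur. The products are sulfur dioxide and an open-chain diene, with the chlorine on C3 and the trimethylsilyl or formyl group on C4.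

Both members' barriers are counted from the reactant at its lowest located minimum; the level and the medium stay the same throughout: B3LYP-D3(BJ)/def2-SVP, in the gas phase; no structure is optimised anew for the other kind of energy: geometries and harmonic frequencies are those of B3LYP-D3(BJ)/def2-SVP; a gap is called only where it is larger than 1.0 kcal/mol; to get the zero-point-corrected energy, the harmonic vibrations' zero-point energy is added to the electronic energy.

In electronic energy, the trimethylsilyl member has a barrier of 20.1 kcal/mol and the formyl member one of 21.5 kcal/mol; the gap is 1.4 kcal/mol, and the lower barrier is the trimethylsilyl member's.

In the zero-point-corrected energy one finds a barrier of 18.2 kcal/mol for the trimethylsilyl member and of 19.3 kcal/mol for the formyl member: the two lie 1.1 kcal/mol apart, and the trimethylsilyl member has the lower barrier.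

The change from electronic energy to the zero-point-corrected energy moves the trimethylsilyl member's barrier by -1.9 kcal/mol and the formyl member's by -2.2 kcal/mol: the gap (the formyl member's barrier less the trimethylsilyl member's) goes from +1.4 kcal/mol to +1.1 kcal/mol and so moves by 0.3 kcal/mol.

For the 397 pairs counted in this class, which 293 reactions make up, by size, the median move is 1.9 kcal/mol for a barrier and 0.2 kcal/mol for a gap, and eight gaps of ten move by 0.3 kcal/mol or less; where the gap is called in electronic energy, in 225 pairs, the order holds in the zero-point-corrected energy in 211, turns in none and is too close to call in 14; this pair is one of those counted.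

For a further pair of this class, the estimate of the gap in the zero-point-corrected energy is the gap in electronic energy, to within 0.3 kcal/mol in eight cases of ten; against a gap's 0.2 kcal/mol, a barrier's own median move is 1.9 kcal/mol: twice as much or more; these numbers are on the change of the kind of energy alone, not on how true the harmonic treatment is.

This pair's gap moves by 0.3 kcal/mol, within the 0.3 kcal/mol that eight of ten keep; the trimethylsilyl member has the lower barrier in electronic energy and in the zero-point-corrected energy alike: the order holds.

How often such an estimate holds was counted on some computed cases of the class; for further cases it may hold less often.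

Outside that comparison, on the same geometries, the more reliable ωB97M-V/def2-TZVP gives electronic barriers of 34.9 kcal/mol for the trimethylsilyl member and 35.5 kcal/mol for the formyl member.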